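`COC(=O)[N-:3][N+:7](C)=[CH2:5].c1cc([C:8]#[CH:1])ccn1`

The bonds C5-C8 and N3-C1 have to be made in `COC(=O)[N-:3][N+:7](C)=[CH2:5].c1cc([C:8]#[CH:1])ccn1>>COC(=O)[N:3]1[N:7](C)[CH2:5][C:8](c2ccncc2)=[CH:1]1`, with C5-N7 and C8-C1 each giving up one bond: what barrier does this step have in two kinds of calculation, and what does that give for a next step of its class? The step drawn here, read from left to right, is a 1,3-dipolar cycloaddition of an azomethine imine to an alkyne. In the azomethine imine `COC(=O)[N-:3][N+:7](C)=[CH2:5]`, N7 carries a formal positive charge and a methyl group, and it is double-bonded to C5, a methylene carbon. N3, the neighbour of N7, carries the formal negative charge and a methoxycarbonyl group. The alkyne `c1cc([C:8]#[CH:1])ccn1` is terminal: C1 holds one hydrogen, and C8 is attached to a pyridine ring, para to the ring nitrogen. The new bonds pair the atoms in one way: C5 binds C8, the alkyne carbon with the pyridine ring, and N3 binds C1, the alkyne carbon with the hydrogen. C5-N7 drops to a single bond, and C8-C1 changes from a triple to a double bond. The product `COC(=O)[N:3]1[CH:1]=[C:8](c2ccncc2)[CH2:5][N:7]1C` holds a new five-membered ring of N3, N7, C5, C8 and C1. In this ring, C5 is a methylene carbon between N7 and C8, C8 bears the pyridine ring, and C1 bears its hydrogen and N3. N3 and N7 are now formally neutral.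

Electronic energies in the gas phase, barriers from the separated molecules; both levels on geometries from B3LYP-D3(BJ)/def2-SVP. From B3LYP-D3(BJ)/def2-SVP to ωB97M-V/def2-TZVP this step's barrier goes from 4.5 kcal/mol to 8.0 kcal/mol: by +3.5 kcal/mol. Its class, 54 steps computed alike, has a median of +4.9 kcal/mol for that change, with eight of ten from +4.2 kcal/mol to +6.0 kcal/mol: this step lies under the lower end of that span. Add the class's median to a barrier at B3LYP-D3(BJ)/def2-SVP: in eight of ten or more of these steps the sum lay within 1.1 kcal/mol of the barrier at ωB97M-V/def2-TZVP; on a next step of the class allow for as much. Taken as it is, this step's barrier at B3LYP-D3(BJ)/def2-SVP misses the one at ωB97M-V/def2-TZVP by 3.5 kcal/mol; the sum with the median, 9.4 kcal/mol, is 1.4 kcal/mol off, outside the allowance. This step is not among the 54 steps counted.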